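Bonds to make in `F/[CH:2]=[CH:3]/[CH:5]=[CH2:8].Fc1ccc([CH:7]=[O:9])cc1>>Fc1ccc([C@@H:7]2[C@@H:2](F)[CH:3]=[CH:5][CH2:8][O:9]2)cc1`: C2-C7 and C8-O9; bonds to take from double to single: C2-C3, C5-C8 and C7-O9. The step drawn here, read from left to right, is a hetero-Diels-Alder reaction of a diene with a heterodienophile.

The diene is `[CH2:8]=[CH:5]/[CH:3]=[CH:2]/F`, an open chain of four carbons in the order C2, C3, C5, C8, with double bonds at C2-C3 and C5-C8 and a single bond at C3-C5 between them. Fluorine sits on the end carbon C2, which also carries one hydrogen, and fluorine and C5 are drawn trans across C2-C3. C3 and C5 carry one hydrogen each. The other end, C8, is a plain methylene end with no substituent.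

The heterodienophile is `[O:9]=[CH:7]c1ccc(F)cc1`, an aromatic aldehyde. C7 is the carbonyl carbon, carrying one hydrogen and the benzene ring, and O9 is the carbonyl oxygen. The ring has a fluorine para to C7.

The pairing of the ends is fixed by the drawing: C2, the fluorine-bearing end of the diene, bonds to the aldehyde carbon C7, and the methylene end C8 bonds to the oxygen O9. Meanwhile C3-C5 rises to a double bond. At the saddle point the reacting atoms form a ring of six atoms, and its shape is exo.

The product `Fc1ccc([C@H:7]2[O:9][CH2:8][CH:5]=[CH:3][C@@H:2]2F)cc1` has a new six-membered ring holding one oxygen, O9, and one double bond, C3-C5. C2 now bears the fluorine and C7 the fluorophenyl group, and these two neighbouring ring carbons are stereocentres with the configuration as drawn.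

Geometries from B3LYP-D3(BJ)/def2-SVP; on them electronic energies in the gas phase, barriers from the separated molecules. From M06-2X/def2-TZVP to ωB97M-V/def2-TZVP this step's barrier goes from 27.7 kcal/mol to 28.5 kcal/mol: by +0.8 kcal/mol. Its class, 638 steps computed alike, has a median of -0.2 kcal/mol for that change, with eight of ten from -1.2 kcal/mol to +0.8 kcal/mol: this step lies at the upper edge of that span. Between M06-2X/def2-TZVP and ωB97M-V/def2-TZVP the class's median move is small, -0.2 kcal/mol: on a next step of this class computed alike it is the allowance that counts: 1.0 kcal/mol around the barrier at M06-2X/def2-TZVP with the median added, as in eight of ten or more of these steps. For this step the sum is 27.5 kcal/mol and the barrier at ωB97M-V/def2-TZVP 28.5 kcal/mol: 1.0 kcal/mol apart, within the allowance.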